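`CC(C)[C:6](/[CH:3]=[C:4](/C)[O:8][C:2](C)=O)=[O:9]`

The question is how high the barrier of this step lies and by how much that number differs from one level of theory to another. In the reactant, C6 carries an isopropyl group and the carbonyl oxygen O9, and it is joined to C3, a carbon bearing one hydrogen. C3 is double-bonded to C4, and C4 carries a methyl group and O8. O8 is bonded to C2, the carbonyl carbon of an acetyl group. The reaction as drawn is `CC(C)[C:6](/[CH:3]=[C:4](/C)[O:8][C:2](C)=O)=[O:9]>>CC(C)/[C:6](=[CH:3]/[C:4](C)=[O:8])[O:9][C:2](C)=O`. Reading from left to right, O9-C2 forms and O8-C2 breaks. C6-C3 rises to a double bond and C3-C4 drops to a single bond. C4-O8 rises to a double bond and O9-C6 drops to a single bond. The acetyl group ends up on O9, on the carbon that bears the isopropyl group, and C4 ends up as a carbonyl carbon with its methyl group. The step drawn here, read from left to right, is a 1,5-shift of an acyl group between the two oxygens of an enol ester of a 1,3-dicarbonyl compound.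

The saddle point and the minima on both sides were optimised at B3LYP-D3(BJ)/def2-SVP, and every other level here is a single point on those geometries. How high is the saddle point at the level of the geometry, and what energy separates the two sides? What follows is electronic energy at B3LYP-D3(BJ)/def2-SVP in the gas phase wherever nothing else is named, with each barrier counted from the reactant at its lowest located minimum. The step costs a barrier of 12.8 kcal/mol in electronic energy above the reactant at its lowest located minimum at B3LYP-D3(BJ)/def2-SVP in the gas phase. Between the two sides lies a -0.1 kcal/mol reaction energy in electronic energy between the separate, relaxed molecules of the two sides at B3LYP-D3(BJ)/def2-SVP in the gas phase.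

What happens when the basis set alone is changed? The calculation arrives at a barrier of 12.7 kcal/mol in electronic energy above the reactant at its lowest located minimum at B3LYP-D3(BJ)/def2-TZVP//B3LYP-D3(BJ)/def2-SVP in the gas phase. Going from B3LYP-D3(BJ)/def2-SVP to B3LYP-D3(BJ)/def2-TZVP//B3LYP-D3(BJ)/def2-SVP, in electronic energy in the gas phase, moves the barrier, counted from the reactant at its lowest located minimum, by 0.1 kcal/mol, which counts as about the same. For the two sides, it comes to a -0.1 kcal/mol reaction energy in electronic energy between the separate, relaxed molecules of the two sides at B3LYP-D3(BJ)/def2-TZVP//B3LYP-D3(BJ)/def2-SVP in the gas phase.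

What does a different functional give? The saddle point now stands at a barrier of 15.2 kcal/mol in electronic energy above the reactant at its lowest located minimum at ωB97X-D/def2-SVP//B3LYP-D3(BJ)/def2-SVP in the gas phase. Going from B3LYP-D3(BJ)/def2-SVP to ωB97X-D/def2-SVP//B3LYP-D3(BJ)/def2-SVP, in electronic energy in the gas phase, raises the barrier, counted from the reactant at its lowest located minimum, by 2.4 kcal/mol. The two sides are separated by a -0.1 kcal/mol reaction energy in electronic energy between the separate, relaxed molecules of the two sides at ωB97X-D/def2-SVP//B3LYP-D3(BJ)/def2-SVP in the gas phase.

The same functional now takes a new basis set. The step then costs a barrier of 15.1 kcal/mol in electronic energy above the reactant at its lowest located minimum at ωB97X-D/def2-TZVP//B3LYP-D3(BJ)/def2-SVP in the gas phase. Going from B3LYP-D3(BJ)/def2-SVP to ωB97X-D/def2-TZVP//B3LYP-D3(BJ)/def2-SVP, in electronic energy in the gas phase, raises the barrier, counted from the reactant at its lowest located minimum, by 2.2 kcal/mol. Between the two sides lies a -0.2 kcal/mol reaction energy in electronic energy between the separate, relaxed molecules of the two sides at ωB97X-D/def2-TZVP//B3LYP-D3(BJ)/def2-SVP in the gas phase.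

One further basis set remains for this functional. Single points there yield a barrier of 14.7 kcal/mol in electronic energy above the reactant at its lowest located minimum at ωB97X-D/6-311+G(d,p)//B3LYP-D3(BJ)/def2-SVP in the gas phase. Going from B3LYP-D3(BJ)/def2-SVP to ωB97X-D/6-311+G(d,p)//B3LYP-D3(BJ)/def2-SVP, in electronic energy in the gas phase, raises the barrier, counted from the reactant at its lowest located minimum, by 1.9 kcal/mol. The two sides are separated by a -0.3 kcal/mol reaction energy in electronic energy between the separate, relaxed molecules of the two sides at ωB97X-D/6-311+G(d,p)//B3LYP-D3(BJ)/def2-SVP in the gas phase.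

What remains is a third functional. A single point there yields a barrier of 14.5 kcal/mol in electronic energy above the reactant at its lowest located minimum at ωB97M-V/def2-TZVP//B3LYP-D3(BJ)/def2-SVP in the gas phase. For the two sides, it comes to a -0.1 kcal/mol reaction energy in electronic energy between the separate, relaxed molecules of the two sides at ωB97M-V/def2-TZVP//B3LYP-D3(BJ)/def2-SVP in the gas phase. Going from B3LYP-D3(BJ)/def2-SVP to ωB97M-V/def2-TZVP//B3LYP-D3(BJ)/def2-SVP, in electronic energy in the gas phase, raises the barrier, counted from the reactant at its lowest located minimum, by 1.7 kcal/mol.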